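Here is the step on the board: `O=C1CC/[N+:4](=[CH:5]/C2CC2)[N-:2]1.C[CH:9]=[O:6]>>C[C@@H:9]1[C@@H:5](C2CC2)[N:4]2CCC(=O)[N:2]2[O:6]1`. Two bonds form, C5-C9 and N2-O6. In the same step, C5-N4 drops to a single bond, and C9-O6 drops to a single bond. Let us read the two partners. The left-hand molecule is a five-membered ring that carries a carbonyl group. Within it, N2 bears the negative charge and N4 the positive one, N4 is doubly bonded to C5, and C5 carries the cyclopropyl group. In the partner, C9 bears a methyl group and is doubly bonded to O6. On the right, both formal charges are gone, and a second five-membered ring stands beside the first.

As drawn, from left to right, this step is a 1,3-dipolar cycloaddition of an azomethine imine to a carbonyl group. This way round is one of two ways in which these two partners could add; calculation alone does not settle which way such partners take in an experiment.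

We have two questions for the board. How high is the saddle point between these two ends? And what becomes of that number when the same structures are treated at other levels? We fix our terms before we quote anything: the level is ωB97M-V/def2-TZVP//B3LYP-D3(BJ)/def2-SVP in the gas phase, the energies are given in electronic energy and a barrier is counted from the separated molecules, unless something else is named. The saddle point in question has the endo shape, and for it the calculation gives a 25.8 kcal/mol barrier in electronic energy above the separated molecules at ωB97M-V/def2-TZVP//B3LYP-D3(BJ)/def2-SVP in the gas phase.

Now we leave the geometries alone and change only the way the energy is obtained. With the saddle point and the minima on both sides kept as optimised at B3LYP-D3(BJ)/def2-SVP, the barrier in electronic energy above the separated molecules in the gas phase comes to 23.6 kcal/mol at B3LYP-D3(BJ)/def2-SVP, 28.1 kcal/mol at B3LYP-D3(BJ)/def2-TZVP, 20.9 kcal/mol at PBE0-D3(BJ)/def2-SVP, 23.6 kcal/mol at ωB97X-D/def2-SVP and 25.8 kcal/mol at ωB97M-V/def2-TZVP. Let us take the others one at a time against the level that produced the geometries. Going from B3LYP-D3(BJ)/def2-SVP to B3LYP-D3(BJ)/def2-TZVP//B3LYP-D3(BJ)/def2-SVP, in electronic energy in the gas phase, raises the barrier, counted from the separated molecules, by 4.5 kcal/mol. Next on the board, going from B3LYP-D3(BJ)/def2-SVP to PBE0-D3(BJ)/def2-SVP//B3LYP-D3(BJ)/def2-SVP, in electronic energy in the gas phase, lowers the barrier, counted from the separated molecules, by 2.7 kcal/mol. The third comparison is this one: going from B3LYP-D3(BJ)/def2-SVP to ωB97X-D/def2-SVP//B3LYP-D3(BJ)/def2-SVP, in electronic energy in the gas phase, moves the barrier, counted from the separated molecules, by 0.0 kcal/mol: the two values count as about the same.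

That leaves the other end of the path, where the new ring stands. Where does the step lead?

The step has a reaction energy that comes to 25.9 kcal/mol in electronic energy between the minima at the two ends of the path at B3LYP-D3(BJ)/def2-SVP in the gas phase. It also has a reaction energy that comes to 19.7 kcal/mol in electronic energy between the minima at the two ends of the path at ωB97M-V/def2-TZVP//B3LYP-D3(BJ)/def2-SVP in the gas phase.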